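What barrier and what transition state belong to the step `N#CC[C:5](=[CH:8]/[CH:3]=[CH2:11])/[CH:1]=[CH:9]\[CH3:10]>>N#CC[C:5](/[CH:8]=[CH:3]\[CH3:11])=[CH:1]/[CH:9]=[CH2:10]`?

The forecaster saw the drawn structures, the two bonds that change, the level and the medium, and it saw no number of the calculation.

Read off the drawing, H10 sits on the methyl carbon C10 in the reactant. From C10 a chain of seven carbons runs through C9, C1, C5, C8 and C3 to the methylene end C11. C9-C1, C5-C8 and C3-C11 are drawn double there, while C1-C5 and C8-C3 are drawn single. A cyanomethyl group is joined to C5, the middle carbon of the chain, with three chain carbons to either side. In the product the former H10 sits on C11, which is now the methyl carbon, and C10 is the methylene end. H10-C11 forms and H10-C10 breaks. In the same step C10-C9, C1-C5 and C8-C3 rise to double bonds, and C9-C1, C5-C8 and C3-C11 drop to single bonds.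

As drawn, from left to right, this step is a [1,7]-sigmatropic hydrogen shift.

The molecules on the two sides of this step are the same, though atoms have changed places: the step is degenerate.

The forecaster reasoned that the drawn cis arrangement at the inner double bonds should let the triene coil into a helix. It pictured H10 bridging the two ends of that helix. It argued that the hydrogen should pass from one face of the chain to the other, and it judged that this mode would be allowed. It thought that the cyanomethyl group should matter little, since that group would sit far from H10. The forecaster reasoned that the helix should make the bridging easy, and it reasoned that the loss of conformational freedom in the tight coil would add to the barrier in free energy. The forecaster concluded that a transition state between two identical ends must be symmetric. It expected H10 to stand equally far from C10 and C11, and it expected a central transition state. It also expected both partial bonds to be stretched to the same length, one typical of hydrogen shifts of this type.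

Now the calculation. It finds a saddle point with a single imaginary frequency of 1464i cm-1. Of the stretching of the two forming and breaking bonds in the imaginary mode, H10-C11 makes up 49%. The path has a single stage.

Take the bond that breaks. The path opens with H10-C10 measuring 1.11 Å at the reactant end of the path. The optimised saddle point then has H10-C10 measuring 1.38 Å at the transition state. The forecast of 1.42 Å for H10-C10 turned out 0.04 Å too long, which counts as a hit.

The bond that forms comes next. The same structure has H10-C11 measuring 1.36 Å. The forecast of 1.42 Å for H10-C11 turned out 0.06 Å too long, which counts as a hit. The path closes with H10-C11 measuring 1.11 Å at the product end of the path. Set side by side, H10-C11 at the transition state, 1.36 Å, and H10-C10, 1.38 Å, are about the same.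

Bond orders and charges fill in the electronic side of this structure. The charges are IAO charges and the bond orders are of Wiberg's kind, in the IAO basis, at B3LYP-D3(BJ)/def2-SVP. Along the carbon chain, the bonds drawn single in the reactant have a C10-C9 bond order of 1.37 at the transition state, a C1-C5 bond order of 1.39 and a C8-C3 bond order of 1.45. The bonds drawn double in the reactant carry a C9-C1 bond order of 1.46, a C5-C8 bond order of 1.39 and a C3-C11 bond order of 1.37.

Now the charges on the three atoms of the shift. The migrating atom has 0.14 e on H10 at the reactant end of the path and 0.16 e on H10 at the transition state. The carbon that gives it up has -0.39 e on C10 at the reactant end of the path and -0.33 e on C10 at the transition state. The carbon that takes it up has -0.28 e on C11 at the reactant end of the path and -0.33 e on C11 at the transition state.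

How far have the two bonds to H10 come? The saddle point shows an H10-C11 bond order of 0.46 beside an H10-C10 bond order of 0.45. H10-C11 has made 49% of its change in bond order, and H10-C10 has made 53% of its change in bond order. On average the two forming and breaking bonds stand at 51% of their change in bond order. The step has a synchronicity of 0.96 at the transition state. H10-C10 and H10-C11 are about equally far along at the transition state. As for the look of the transition state, the blind forecast that the transition state would be central holds: this is a central transition state.

The energies remain. The setting, unless another is named: free energy (harmonic, 1 M), ωB97M-V/def2-TZVP//B3LYP-D3(BJ)/def2-SVP, the gas phase, with a barrier measured from the reactant at its lowest located minimum. Between the two ends of the step the calculation has a 0.0 kcal/mol reaction energy between the reactant and the product, each at its lowest located minimum, in free energy (harmonic, 1 M) at ωB97M-V/def2-TZVP//B3LYP-D3(BJ)/def2-SVP in the gas phase. For the climb itself it gives a 26.8 kcal/mol barrier above the reactant at its lowest located minimum, in free energy (harmonic, 1 M) at ωB97M-V/def2-TZVP//B3LYP-D3(BJ)/def2-SVP in the gas phase. The blind forecast of 24.0 kcal/mol for the barrier in free energy (harmonic, 1 M) above the reactant at its lowest located minimum at ωB97M-V/def2-TZVP//B3LYP-D3(BJ)/def2-SVP in the gas phase turned out 2.8 kcal/mol too low.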